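In `CC[C@:9]1(C)[CH2:7][C:4](=O)[CH2:2]1>>CC[C:9](C)=[CH2:2].O=[C:4]=[CH2:7]`, two bonds have to break, C7-C9 and C2-C4, and no bond has to form between atoms that were apart. The reactant `CC[C:9]1(C)[CH2:7][C:4](=O)[CH2:2]1` is a four-membered ring ketone. C4 is its carbonyl carbon, C2 and C7 are the two methylene carbons beside it, and C9, across the ring from C4, carries a methyl and an ethyl group. Once C7-C9 and C2-C4 are gone, C7 stays bound to C4 and C2 stays bound to C9. C7-C4 rises to a double bond, and C9-C2 rises to a double bond. Two molecules leave the ring: the alkene `[CH2:2]=[C:9](C)CC`, which holds C9 and C2, and the ketene `[CH2:7]=[C:4]=O`, which holds C4 and C7. As drawn, from left to right, this step is a [2+2] cycloreversion of a cyclobutanone to a ketene and an alkene.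

The saddle point and the minima on both sides were optimised at B3LYP-D3(BJ)/def2-SVP, and every other level discussed here is a single point on those geometries. The level is B3LYP-D3(BJ)/def2-SVP in the gas phase, the energies are given in electronic energy and a barrier is counted from the reactant at its lowest located minimum, unless something else is named. Five other levels are in question. What does each of them do to the barrier of this one saddle point, in which direction, and by how much? Which level comes closest to the true barrier is a question that these single points leave open.

Taking the levels one by one, from B3LYP-D3(BJ)/def2-SVP to B3LYP/6-31G(d)//B3LYP-D3(BJ)/def2-SVP the barrier, counted from the reactant at its lowest located minimum, moves by 0.1 kcal/mol: the two values count as about the same; both barriers are in electronic energy in the gas phase. Next, from B3LYP-D3(BJ)/def2-SVP to M06-2X/6-31G(d)//B3LYP-D3(BJ)/def2-SVP the barrier, counted from the reactant at its lowest located minimum, rises by 8.1 kcal/mol; both barriers are in electronic energy in the gas phase. On the same structures, from B3LYP-D3(BJ)/def2-SVP to M06-2X/def2-TZVP//B3LYP-D3(BJ)/def2-SVP the barrier, counted from the reactant at its lowest located minimum, rises by 4.2 kcal/mol; both barriers are in electronic energy in the gas phase. Then, from B3LYP-D3(BJ)/def2-SVP to PBE0-D3(BJ)/def2-SVP//B3LYP-D3(BJ)/def2-SVP the barrier, counted from the reactant at its lowest located minimum, rises by 5.6 kcal/mol; both barriers are in electronic energy in the gas phase. Finally, from B3LYP-D3(BJ)/def2-SVP to ωB97X-D/def2-SVP//B3LYP-D3(BJ)/def2-SVP the barrier, counted from the reactant at its lowest located minimum, rises by 9.6 kcal/mol; both barriers are in electronic energy in the gas phase.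

Those are differences, so what are the barriers themselves? Keeping the structures of the saddle point and of the minima on both sides as B3LYP-D3(BJ)/def2-SVP gave them, the barrier in electronic energy above the reactant at its lowest located minimum in the gas phase is 44.2 kcal/mol at B3LYP-D3(BJ)/def2-SVP, 44.3 kcal/mol at B3LYP/6-31G(d), 52.3 kcal/mol at M06-2X/6-31G(d), 48.4 kcal/mol at M06-2X/def2-TZVP, 49.8 kcal/mol at PBE0-D3(BJ)/def2-SVP and 53.8 kcal/mol at ωB97X-D/def2-SVP.

Now the reaction energies, taken through the same levels in the same order. For the level of the geometry, the calculation arrives at a reaction energy of 25.4 kcal/mol in electronic energy between the separate, relaxed molecules of the two sides at B3LYP-D3(BJ)/def2-SVP in the gas phase. Then come a reaction energy of 21.3 kcal/mol in electronic energy between the separate, relaxed molecules of the two sides at B3LYP/6-31G(d)//B3LYP-D3(BJ)/def2-SVP in the gas phase and a reaction energy of 30.2 kcal/mol in electronic energy between the separate, relaxed molecules of the two sides at M06-2X/6-31G(d)//B3LYP-D3(BJ)/def2-SVP in the gas phase. Next stand a reaction energy of 23.0 kcal/mol in electronic energy between the separate, relaxed molecules of the two sides at M06-2X/def2-TZVP//B3LYP-D3(BJ)/def2-SVP in the gas phase and a reaction energy of 34.0 kcal/mol in electronic energy between the separate, relaxed molecules of the two sides at PBE0-D3(BJ)/def2-SVP//B3LYP-D3(BJ)/def2-SVP in the gas phase. The series closes with a reaction energy of 32.1 kcal/mol in electronic energy between the separate, relaxed molecules of the two sides at ωB97X-D/def2-SVP//B3LYP-D3(BJ)/def2-SVP in the gas phase.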